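In `c1csc([C:1]#[N+:5][O-:4])c1.C[C:8](C)=[CH:2]Br>>C[C:8]1(C)[C:1](c2cccs2)=[N:5][O:4][C@@H:2]1Br`, two new bonds have to be made, C1-C8 and O4-C2, while C8-C2 drops to a single bond. The step drawn here, read from left to right, is a 1,3-dipolar cycloaddition of a nitrile oxide to an alkene. Partner A is `[O-:4][N+:5]#[C:1]c1cccs1`, which bears C1, O4 and N5, and partner B is `C[C:8](C)=[CH:2]Br`, which bears C2 and C8. C1 and N5 are triply bonded in partner A and doubly bonded in the product, where N5 stays attached to O4. C1 carries the thiophene ring, which keeps its bonds as drawn. C8 carries two methyl groups, and C2 carries bromine and one hydrogen. The new bonds therefore join the carbon with the two methyl groups to C1, and the carbon with the bromine to O4. The product contains a new five-membered ring.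

Several matters stay open from the drawing. How long are the two new bonds at the saddle point? How far has each come, and where between the reactants and the product does this point lie? What separates the frontier orbitals of the two partners, what does it cost to bend each one, how high is the barrier, and where does the step end?

In what follows, by bond order is meant the Wiberg bond order in the IAO basis, by charge the IAO charge, at B3LYP-D3(BJ)/def2-SVP. The saddle point, with a single imaginary frequency of 430i cm-1, has C1-C8 at 2.19 Å and O4-C2 at 2.25 Å at the transition state. The finished ring has C1-C8 at 1.53 Å at the product end of the path and O4-C2 at 1.39 Å. In bonding terms the saddle point shows C1-C8 with a bond order of 0.31 at the transition state and O4-C2 with a bond order of 0.25. C1-C8 stands at 33% of its change in bond order, and O4-C2 stands at 24% of its change in bond order. The two forming bonds have made 29% of their change in bond order on average, and the transition state is early. The bonds inside the partners stand at that point as C1-N5 with a bond order of 2.00 at the transition state, C8-C2 with a bond order of 1.53 and O4-N5 with a bond order of 1.40. Along the path, the path has a single stage.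

Turning to energies, the setting, unless another is named: electronic energy, ωB97M-V/def2-TZVP//B3LYP-D3(BJ)/def2-SVP, the gas phase, with a barrier measured from the complex of the two partners. Which pairing of occupied and empty orbitals has the narrower gap? Here the gap from the HOMO of partner B to the LUMO of partner A at B3LYP-D3(BJ)/def2-SVP, 4.8 eV, is smaller than the gap from the HOMO of partner A to the LUMO of partner B at B3LYP-D3(BJ)/def2-SVP, 6.4 eV. And the price of bending each partner into its saddle-point shape? In the calculation, the electronic distortion energy of partner B at B3LYP-D3(BJ)/def2-SVP in the gas phase, 8.8 kcal/mol, is smaller than that of partner A, 22.4 kcal/mol. Once bent, the two partners meet with an electronic interaction energy of -18.4 kcal/mol between the two distorted partners at the transition state at B3LYP-D3(BJ)/def2-SVP in the gas phase. How high, then, is the climb? The calculation gives a barrier of 24.0 kcal/mol at ωB97M-V/def2-TZVP//B3LYP-D3(BJ)/def2-SVP in the gas phase, in electronic energy, above the complex of the two partners. The step ends with a -42.7 kcal/mol reaction energy at ωB97M-V/def2-TZVP//B3LYP-D3(BJ)/def2-SVP in the gas phase, in electronic energy, between the minima at the two ends of the path.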